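Question: in the step `O=c1o[cH:6][cH:4][cH:8][c:7]1Cl.c1coc([C:9]#[CH:2])c1>>O=C1O[C@@H:6]2[CH:4]=[CH:8][C@@:7]1(Cl)[C:9](c1ccco1)=[CH:2]2`, which bonds have to be made and broken between the labelled atoms, and how high is its barrier? The step drawn here, read from left to right, is a Diels-Alder reaction of a 2-pyrone with an alkyne. Two bonds have to be made, C7-C9 and C6-C2, and no bond breaks. C7-C9 forms between the ring carbon C7 of the pyrone and the inner alkyne carbon C9; C6-C2 forms between the ring carbon C6 and the terminal alkyne carbon C2. Three ring bonds of the pyrone change their order as well: C7-C8 drops to a single bond, C4-C6 drops to a single bond, and C8-C4 rises to a double bond. In the alkyne, the triple bond C9-C2 drops to a double bond. The pyrone `O=c1o[cH:6][cH:4][cH:8][c:7]1Cl` is a six-membered ring of one oxygen and five carbons. Its carbonyl carbon stands between the ring oxygen and C7, and the ring oxygen is joined to C6. C7 bears the chlorine atom; C6, C4 and C8 each bear one hydrogen. The alkyne `[CH:2]#[C:9]c1ccco1` carries a furan ring on C9, joined through a ring carbon next to the furan oxygen, and one hydrogen on C2. The product `O=C1O[C@@H:6]2[CH:4]=[CH:8][C@@:7]1(Cl)[C:9](c1ccco1)=[CH:2]2` holds a new six-membered carbocycle of C7, C8, C4, C6, C2 and C9, bridged across C7 and C6 by the carbonyl carbon and the ring oxygen. C7 now bears the chlorine, the carbonyl carbon, C8 and C9; C6 bears hydrogen, the ring oxygen, C4 and C2. C9 keeps the furan ring and C2 keeps its hydrogen, one on each end of the new double bond. Counted from the separated molecules: electronic energies, gas phase, geometries from B3LYP-D3(BJ)/def2-SVP throughout. 13.5 kcal/mol at B3LYP-D3(BJ)/def2-SVP, 21.4 kcal/mol at ωB97M-V/def2-TZVP: this step's barrier moves by +7.9 kcal/mol between the two. That move has a median of +4.7 kcal/mol in its class (163 steps computed alike) and runs from +4.0 kcal/mol to +7.1 kcal/mol in eight of ten: this step lies over the upper end of that span. In eight of ten or more of these steps the class's median, added to the barrier at B3LYP-D3(BJ)/def2-SVP, gave the barrier at ωB97M-V/def2-TZVP to within 2.4 kcal/mol: on a next step of the class computed alike allow for that much. This step's own sum, 18.2 kcal/mol, misses its barrier at ωB97M-V/def2-TZVP by 3.2 kcal/mol: more than the allowance; without the median added the miss is 7.9 kcal/mol; this step is one of the 163 steps counted.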